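`CC(C)(C)[C:2]#[N+:4][CH-:9][C:8](C)=[CH2:7]`

Which bonds have to be made and broken among C2, N4, C9, C8 and C7 in `CC(C)(C)[C:2]#[N+:4][CH-:9][C:8](C)=[CH2:7]>>CC(C)(C)[C:2]1=[N:4][CH:9]=[C:8](C)[CH2:7]1`?

The step drawn here, read from left to right, is a 1,5-electrocyclisation of a C-vinyl nitrile ylide.

One bond is made, C2-C7, and none of the bonds between these atoms is broken outright.

What is the starting molecule? It is an open chain with a tert-butyl group on C2, and C2 is triply bonded to N4. N4 carries a formal positive charge. C9, which bears one hydrogen, carries a formal negative charge. C9 is singly bonded to C8, which bears a methyl group and a double bond to the methylene end C7.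

Which drawn bonds change along with the new one? C2-N4 drops to a double bond, C8-C7 drops to a single bond, and C9-C8 rises to a double bond.

What is new in the product? It is a neutral five-membered ring, closed by C2-C7, with N4 as its one nitrogen. C2 now bears the tert-butyl group and C7, and C7 is now a ring methylene.

Measured from the reactant at its lowest located minimum, the two barriers share one level, B3LYP-D3(BJ)/def2-SVP in the gas phase, which also gave geometries and harmonic frequencies; in this class one molecule passes through the saddle point. To the electronic barrier is added the change in zero-point energy, the energy that a molecule's vibrations keep even at absolute zero. The correction of -0.5 kcal/mol carries this step's electronic barrier, 13.7 kcal/mol, to the barrier with zero-point energy, 13.2 kcal/mol. 145 steps of the class are counted: their median correction is -0.4 kcal/mol, and four of five run from -0.6 kcal/mol to -0.2 kcal/mol; this step's correction lies inside that range. Once 0.4 kcal/mol was taken off, the electronic barrier came within the margin, 0.2 kcal/mol, of the barrier with zero-point energy in at least four of five counted steps; estimate a further step likewise. For this step the median correction gives 13.3 kcal/mol, the computed barrier 13.2 kcal/mol: a gap of 0.1 kcal/mol, inside the margin.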